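What happens, bond by bond, in this step: `c1coc([C:6]#[CH:9])c1.C1CO[BH:7]O1>>c1coc([C:6](=[CH2:9])[B:7]2OCCO2)c1`?

Two bonds have to be made, C6-B7 and C9-H7, and one has to break, B7-H7. As drawn, from left to right, this step is a hydroboration of an alkyne by a free monomeric borane, boron and hydrogen adding to one side over four centres. Partner A is `[CH:9]#[C:6]c1ccco1`, which bears C6 and C9, and partner B is `[BH:7]1OCCO1`, which bears H7 and B7. Look at the atoms involved. C6 bears the furan ring, and C9 is the end carbon of the triple bond, with a hydrogen of its own. B7 is bonded to two ring oxygens and to H7. In the product, boron stands on the ring-bearing carbon and H7 on the end carbon, beside the hydrogen that was already there.

That leaves some open questions. How long are these bonds at the saddle point? Which of the two new bonds has come further? Which partner gives electrons?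

The optimised saddle point has 1.84 Å for C6-B7 and 1.67 Å for C9-H7 and 1.27 Å for B7-H7 at the transition state. The starting borane has B7-H7 measuring 1.20 Å at the reactant end of the path, the bond that is to break. Charges are IAO charges and bond orders are Wiberg bond orders in the IAO basis. On that scale, C6-B7 has covered 47% of the way to its product bond order at the transition state, and C9-H7 has covered 18% of the way to its product bond order. At the transition state, C6-B7 is further along than C9-H7, because the bond order of C9-H7 at the transition state, 0.18, is smaller than that of C6-B7, 0.46. And the bond that breaks? B7-H7 has covered 32% of the way to its product bond order at the transition state.

Where does the saddle point lie between the two ends? On average the three forming and breaking bonds stand at 32% of their change in bond order, and the transition state is early. Is there a stop on the way? Along the path the bonds change in one stage.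

As for the electrons, in the calculation partner A has given up 0.16 e of charge at the transition state, and partner B has taken up 0.16 e of charge at the transition state.

Now the height of the climb. Unless something else is named, an energy here is an electronic energy at B3LYP-D3(BJ)/def2-SVP in the gas phase and a barrier is counted from the separated molecules. For this step the calculation gives a barrier of 30.5 kcal/mol at B3LYP-D3(BJ)/def2-SVP in the gas phase, in electronic energy, above the separated molecules. What does it cost to bend each partner into its shape there? The electronic distortion energy of partner B at B3LYP-D3(BJ)/def2-SVP in the gas phase, 22.7 kcal/mol, is larger than that of partner A, 7.7 kcal/mol. And where does the step end? The path arrives at a -55.8 kcal/mol reaction energy at B3LYP-D3(BJ)/def2-SVP in the gas phase, in electronic energy, between the separate, relaxed molecules of the two sides.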